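Look at the reactant `CN(C)C(=O)[C@H:4]([C:9]#[CH:3])[O:2][CH:6]=[CH2:1]` and read off what sits where. C4 is the crowded centre of the drawing: it carries the dimethylamide carbonyl, the alkyne carbon C9 and the ether oxygen O2. C9 is triply bonded to the terminal carbon C3. On the other side of O2 you find a vinyl group, C6 doubly bonded to the terminal methylene C1. Now compare the product `CN(C)C(=O)[CH:4]=[C:9]=[CH:3][CH2:1][CH:6]=[O:2]`. The bond C1-C3 forms and the bond O2-C4 breaks. C6-O2 rises to a double bond, which gives the aldehyde, and C4-C9 rises to a double bond. C1-C6 drops to a single bond, and C3-C9 drops to a double bond. The chain from C4 through C9 to C3 is now an allene next to the amide. At the transition state the reacting atoms form a ring of six atoms, with the amide carbonyl s-cis to the forming C4-C9 double bond.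

What would you say from the structures alone? The forecaster reasoned that both bond events are coupled in one cyclic pass, so it expected a single transition state and no intermediate. The forecaster thought that the amide on C4 should bring the barrier down somewhat. The forecaster argued that the alkyne's reluctance to bend would push it back up a little. On timing, the forecaster judged the carbon-oxygen bond next to the carbonyl to be a weak one, and it expected O2-C4 to change before C1-C3. The forecaster pictured the transition state roughly midway between the two ends.

Now walk the path with me. Two conventions are needed: energies are given in electronic energy at B3LYP-D3(BJ)/def2-SVP in the gas phase, unless something else is named, and a barrier is counted from the minimum at the reactant end of the path, and bond orders are Wiberg bond orders in the IAO basis.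

Where do the two terminal carbons and the ether oxygen stand on the way up? The calculation finds that 23% into the stretch of the path in which the bonds change, the electronic energy at B3LYP-D3(BJ)/def2-SVP in the gas phase stands at 21.1 kcal/mol above the minimum at the reactant end of the path; C1-C3 is 2.51 Å long (bond order 0.12), O2-C4 is 1.68 Å long (0.68).

How high is the top? The saddle point brings a barrier of 24.1 kcal/mol in electronic energy above the minimum at the reactant end of the path at B3LYP-D3(BJ)/def2-SVP in the gas phase. A single-point energy on the same geometry yields a barrier of 29.8 kcal/mol in electronic energy above the minimum at the reactant end of the path at ωB97M-V/def2-TZVP//B3LYP-D3(BJ)/def2-SVP in the gas phase. On the height, the blind forecast of 28.0 kcal/mol for the barrier in electronic energy above the minimum at the reactant end of the path at B3LYP-D3(BJ)/def2-SVP in the gas phase was 3.9 kcal/mol too high.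

And where along the stretch does that top lie? In the computed path the transition state lies at 37% of the stretch of the path in which the bonds change. The blind forecast that the transition state would be central does not hold: judged by how far the bond changes have come, the transition state is early.

Keep your eye on the same two distances on the far side of the top. There 51% into the stretch of the path in which the bonds change, the electronic energy at B3LYP-D3(BJ)/def2-SVP in the gas phase stands at 21.4 kcal/mol above the minimum at the reactant end of the path; C1-C3 is 2.22 Å long (bond order 0.43), O2-C4 is 2.01 Å long (0.29).

Which of the two bonds has come further at the saddle point? By the bond orders, O2-C4 is further along than C1-C3 at the transition state. For the midpoints of the two changes, O2-C4 reaches half of its change at 38% of the stretch of the path in which the bonds change, and C1-C3 reaches half of its change at 56% of that stretch. As to the sequence along the whole path, the blind forecast that O2-C4 would change before C1-C3 along the path has the numbers leaning in its favour: they put O2-C4 ahead, though not by enough on every measure for a firm call.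

Is there any resting place on the way? Concerning the shape of the profile, the forecast that the path would run in one stage holds: the path has a single stage.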